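`[CuH:3]<-1(<-[CH2:1]=[CH:4]1CONC(=O)[C@H](C)N1C(/C(SC1=O)=C/CCCC)=O)<-[C]1N(c2c(cc(C)cc2C)C)C=CN1c1c(C)cc(cc1C)C`

The organic partner is a terminal alkene, C1-C4, held side-on by Cu3. Its inner carbon C4 bears a chain that ends in a five-membered ring containing sulfur and nitrogen, with two carbonyl groups and a pentylidene group on the ring. The whole step is drawn here: `[CuH:3]<-1(<-[CH2:1]=[CH:4]1CONC(=O)[C@H](C)N1C(/C(SC1=O)=C/CCCC)=O)<-[C]1N(c2c(cc(C)cc2C)C)C=CN1c1c(C)cc(cc1C)C>>[Cu:3]([CH2:1][CH2:4]CONC([C@H](C)N1C(=O)/C(=C/CCCC)SC1=O)=O)<-[C]1N(C=CN1c1c(cc(cc1C)C)C)c1c(C)cc(cc1C)C`. The step is the shift of a hydride from copper to the inner carbon of a bound alkene. Cu3 holds the hydride H3 alongside the alkene. The ligands of Cu3 at the start include a dimesityl imidazolylidene carbene. The two alkene carbons differ in their substitution: C1 is the terminal methylene, and C4 is the inner methine that carries the chain. By the drawing, C4-H3 forms, and Cu3-H3 and Cu3-C4 break. After the step, Cu3 remains on C1, at the terminus of a saturated chain, while the amide and the five-membered ring stay outside the changing bonds.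

Which carbon takes the hydride, and which keeps the metal? The drawing fixed the direction of addition, the calculation did not choose it, and the direction that puts Cu3 on C4 is not covered here. Does the hydride have another target within the molecule? Whether the hydride would take another group of the molecule first was not examined. Which spin state applies along the path? All three points were treated with paired spins, as a singlet.

A neural network potential named OrbMol v2 yielded structures and energies; the potential was trained to reproduce ωB97M-V/def2-TZVPD, and a small network, taught at that level on copper hydride insertions that leave copper on the inner carbon and on like steps at other metals, but on none that leave copper on the end carbon, corrected both geometries and energies. The shape comes next, beginning with the bonds at the metal. Cu3-H3 goes from 1.56 Å before the step to 1.61 Å at the saddle, and Cu3-C4 runs from 2.02 Å before the step to 2.01 Å at the transition state. On the receiving side, C4-H3 measures 1.60 Å in the transition structure. Within the alkene unit itself, before the step C4-C1 is 1.39 Å, at the transition state 1.45 Å. Bond lengths at the end are left out, as too few were checked.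

The energies complete the walk. Barriers are counted from the first minimum, in gas-phase electronic energy. The path from the first minimum takes a climb of 11.3 kcal/mol to the saddle point. One starting conformer lies behind the barrier. The same profile presents an activation barrier of 36.8 kcal/mol for the way back. Counted from the start, the final form is 25.5 kcal/mol lower. One caution attaches to these figures: zero-point energy is missing from the electronic energies, while a hydrogen moves in this step. The other steps of the cycle were not computed.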